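Picture a forecaster with this reaction in front of it and a blank page beside it. It could see the two structures, the bonds that change, the level, the medium and the question being asked. It could see no number of the calculation, neither a length nor an energy. So you begin, as it did, with the drawing. Partner A is `[O:9]=[N+:2]([O-:1])C(F)(F)F`, which bears O1, N2 and O9, and partner B is `[CH2:8]=[CH:3]C`, which bears C3 and C8.

What can you read off that drawing? Partner A carries a nitro group on a trifluoromethyl group, with O1 and O9 both bonded to N2. Partner B has its double bond between C3 and C8, and the methyl group sits on C3. O9-C8 forms and O1-C3 forms, so a ring of five atoms closes through O1, N2, O9, C8 and C3.

What would somebody reason from that alone? The forecaster reasoned that the nitro group would be a poor dipole for this ring closure. Its nitrogen-oxygen bonds should be strong, and it should give up stabilisation as the nitrogen pyramidalizes. The trifluoromethyl group should lower the empty orbitals of the nitro group, and the filled orbital of propene should feed into them. The forecaster judged the barrier from these two opposing influences. The forecaster expected both new bonds to be fairly short at the transition state. C3 should be hindered by its methyl group and should bear partial positive charge, and that should leave O1-C3 the longer distance of the two. The forecaster concluded that the transition state would be central.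

Now open the calculation and start with the geometry. Where does O9-C8 stand at the saddle point? The optimised structure has O9-C8 measuring 1.99 Å at the transition state. The forecast of 2.00 Å for O9-C8 came out 0.01 Å too long, which counts as a hit.

And O1-C3? Here the calculation gives O1-C3 measuring 2.01 Å. For this bond, the forecast of 2.10 Å for O1-C3 came out 0.09 Å too long, which counts as a hit. You can size both against the finished ring: the product has O9-C8 measuring 1.44 Å at the product end of the path and O1-C3 measuring 1.45 Å.

How does the path run between those two ends? The path runs in one stage. To say how far the bonds have come, you need a measure, and here the bond orders are of Wiberg's kind, in the IAO basis and the charges are IAO charges, at B3LYP-D3(BJ)/def2-SVP. The two new bonds carry a bond order of 0.44 for O9-C8 at the transition state and a bond order of 0.40 for O1-C3. The bonds already present in the two partners carry a bond order of 1.26 for O9-N2, a bond order of 1.43 for C8-C3 and a bond order of 1.25 for N2-O1.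

Put those bond orders on a scale from start to finish, and what do you get? O9-C8 has made 46% of its change in bond order, and O1-C3 has made 44% of its change in bond order. On average the two forming bonds stand at 45% of their change in bond order. The blind forecast that the transition state would be central holds: the saddle point is central.

What passes between the two molecules on the way there? In the calculation, partner B has given up 0.26 e of charge at the transition state, and partner A has taken up 0.26 e of charge at the transition state.

Now you can turn to the energies. Energies are given in electronic energy at ωB97M-V/def2-TZVP//B3LYP-D3(BJ)/def2-SVP in the gas phase, unless something else is named, and a barrier is counted from the complex of the two partners. For the step as a whole, the calculation gives a reaction energy of -19.1 kcal/mol in electronic energy between the minima at the two ends of the path at ωB97M-V/def2-TZVP//B3LYP-D3(BJ)/def2-SVP in the gas phase.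

What does it cost each molecule to reach the saddle point? The electronic distortion energy of partner B at B3LYP-D3(BJ)/def2-SVP in the gas phase, 9.2 kcal/mol, is smaller than that of partner A, 21.1 kcal/mol. Set against those two costs stands an electronic interaction energy of -16.4 kcal/mol between the two distorted partners at the transition state at B3LYP-D3(BJ)/def2-SVP in the gas phase. The 21.1 kcal/mol of electronic energy to distort partner A, the 9.2 kcal/mol of electronic energy to distort partner B and the electronic interaction energy of -16.4 kcal/mol between them add up to the barrier of 13.9 kcal/mol in electronic energy above the separated molecules at B3LYP-D3(BJ)/def2-SVP in the gas phase.

One height remains, the climb that the forecaster put a figure on. The calculation arrives at a barrier in electronic energy above the complex of the two partners at ωB97M-V/def2-TZVP//B3LYP-D3(BJ)/def2-SVP in the gas phase that comes to 24.4 kcal/mol. The blind forecast of 27.0 kcal/mol for the barrier in electronic energy above the complex of the two partners at ωB97M-V/def2-TZVP//B3LYP-D3(BJ)/def2-SVP in the gas phase came out 2.6 kcal/mol too high.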